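`CC(C)[C:2]([C:3]1=[C:4]([CH3:9])CCC1)=[O:8]>>CC(C)/[C:2](=[C:3]1\CCC[C:4]1=[CH2:9])[OH:8]`

`CCC[C:2](=[O:8])[C:3]1=[C:4]([CH3:9])CCC1>>CCC/[C:2]([OH:8])=[C:3]1\CCC[C:4]1=[CH2:9]`

Each of the two reactions drawn here, read from left to right, is a [1,5] sigmatropic shift of hydrogen from a methyl group, cis to the carbonyl group, to the oxygen of an enone or enal, giving a dienol.

What stays the same in both reactions is the core: a five-membered carbon ring with a double bond between C3 and C4. C3 carries the carbonyl carbon C2 with its oxygen O8, and C4 carries the methyl carbon C9 with the hydrogen H9 that travels. The other three ring atoms are plain methylene carbons. In each molecule the new bond H9-O8 forms and H9-C9 breaks. Along the chain between those two ends, C9-C4 rises to a double bond, C4-C3 drops to a single bond, C3-C2 rises to a double bond and C2-O8 drops to a single bond.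

The one change lies on C2. In the isopropyl member C2 bears an isopropyl group, joined through its branching carbon; in the propyl member C2 bears an unbranched propyl chain, also of three carbons. That group sits directly on an atom whose bonds to O8 and C3 both change, and one atom away from O8, where H9 arrives. Each product keeps the five-membered ring, now with C9 as an exocyclic methylene on C4, and with C2, bearing the hydroxyl group, double-bonded to C3.

A barrier means, for both members, the height above the reactant at its lowest located minimum; the numbers compared are electronic energies in the gas phase; gaps of 1.0 kcal/mol or less are left uncalled; one set of geometries, from B3LYP-D3(BJ)/def2-SVP, serves both levels.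

At B3LYP-D3(BJ)/def2-SVP the calculation gives 29.2 kcal/mol for the isopropyl member and 30.5 kcal/mol for the propyl member, a gap of 1.3 kcal/mol with the isopropyl member as the lower.

For the isopropyl member the barrier at ωB97M-V/def2-TZVP is 32.3 kcal/mol, for the propyl member it is 32.8 kcal/mol, a gap of 0.5 kcal/mol: too close to call.

The barriers move by +3.1 kcal/mol for the isopropyl member and by +2.3 kcal/mol for the propyl member between B3LYP-D3(BJ)/def2-SVP and ωB97M-V/def2-TZVP; taken as the propyl member's barrier less the isopropyl member's, the gap is +1.3 kcal/mol at B3LYP-D3(BJ)/def2-SVP and +0.5 kcal/mol at ωB97M-V/def2-TZVP, a move of 0.8 kcal/mol.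

For the 93 pairs counted in this class, which 86 reactions make up, the same change of level moves a barrier by 2.8 kcal/mol in the median and a pair's gap by 0.3 kcal/mol, sizes without sign; eight of ten gaps move by 0.7 kcal/mol or less; of the 36 pairs whose gap is called at B3LYP-D3(BJ)/def2-SVP, the order at ωB97M-V/def2-TZVP is the same in 29, the reverse in none and too close to call in 7; the count takes in this pair too.

With a further pair of the class in view, the estimate of the gap at ωB97M-V/def2-TZVP is the gap at B3LYP-D3(BJ)/def2-SVP, to within 0.7 kcal/mol in eight cases of ten; against a gap's 0.3 kcal/mol, a barrier's own median move is 2.8 kcal/mol: twice as much or more; how true either level is lies outside these numbers.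

The gap of this pair moves by 0.8 kcal/mol, which lies beyond the 0.7 kcal/mol that covers eight cases of ten; the order of the two is called at B3LYP-D3(BJ)/def2-SVP and too close to call at ωB97M-V/def2-TZVP.

How often such an estimate holds was counted on some computed cases of the class; for further cases it may hold less often.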